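The step as drawn, `Brc1ccc(-c2cn[c:3]([N:8]=[N+:4]=[N-:1])[n:6]c2)cc1>>Brc1ccc(-c2cn[c:3]3[n:8][n:4][n:1][n:6]3c2)cc1`, has an azido group on C3 of a pyrimidine ring, and the ring nitrogen N6 stands directly next to C3. As drawn, from left to right, this step is an azide-tetrazole ring closure. The reactant, `[N-:1]=[N+:4]=[N:8][c:3]1ncc(-c2ccc(Br)cc2)c[n:6]1`, is a single neutral molecule with two substituents on its six-membered ring: the azido group and, on the carbon across the ring from C3, a para-bromophenyl group. In the azido group, N8 is the atom bonded to C3, N4 is the central atom with a formal positive charge, and N1 is the terminal atom with a formal negative charge. The product, `Brc1ccc(-c2cn[c:3]3[n:8][n:4][n:1][n:6]3c2)cc1`, is again a single molecule, an isomer of the reactant, and its drawing holds no formal charges. Two of its rings are fused and have C3 and N6 in common: the six-membered ring of the reactant and a new five-membered ring made up of C3, N8, N4, N1 and N6. The new bond is N6-N1, which joins the terminal nitrogen of the azido group to the ring nitrogen. No bond breaks in the drawing, and no hydrogen atom changes place. N1 has one bonded neighbour in the reactant and two in the product; N6 has two in the reactant and three in the product. C3-N8, drawn as a single bond in the reactant, gains double-bond character in the product. For both reaction energies the reactant side's energy is taken off the product side's: a difference between the reactant and the product, each at its lowest located minimum; throughout this class one molecule becomes another; geometries, harmonic frequencies and energies are all computed at B3LYP-D3(BJ)/def2-SVP in the gas phase. The correction of this step is +0.9 kcal/mol: its reaction energy is 6.5 kcal/mol in electronic energy and 7.4 kcal/mol with zero-point energy. Zero-point energy is what vibrations hold even at absolute zero; the number of molecules stays the same, so no free motion is traded for vibration: the correction comes from vibrations that have grown stiffer or softer. Class aside, over 14,077 computed steps in which one molecule becomes another, none larger than 26 non-hydrogen atoms, the middle one of the corrections is 0.0 kcal/mol; four in five stay between -0.9 kcal/mol and +1.8 kcal/mol; so a step of no known class is estimated by its electronic reaction energy unchanged, with 1.8 kcal/mol as the margin. In this one class 401 steps are counted: median correction +1.0 kcal/mol, four fifths of them between +0.9 kcal/mol and +1.7 kcal/mol; the step told here stands at the lower end of that range. Knowing the class sharpens the estimate: add 1.0 kcal/mol to the electronic reaction energy of a further step to reach the one with zero-point energy, margin 0.7 kcal/mol, that range's farthest reach from its median; what the margin covers is the correction's spread, not the error of a reaction energy. On this step the coarser rule adds nothing: 6.5 kcal/mol against 7.4 kcal/mol computed, 0.9 kcal/mol apart, inside the coarser rule's margin of 1.8 kcal/mol. The class's rule yields 6.5 kcal/mol plus 1.0 kcal/mol, that is 7.5 kcal/mol, and leaves 0.1 kcal/mol to the computed 7.4 kcal/mol: inside the class's margin of 0.7 kcal/mol; on this step the class's rule is the closer of the two.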